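`[F:4][C:1][F:2].CC(C)(c1ccco1)[C:7]#[CH:8]`

Which bonds change when difluorocarbene meets this terminal alkyne, and how high is the barrier of the step? Two fluorine atoms, F2 and F4, sit on the carbene carbon C1, which bears nothing else; of the two alkyne carbons, C8 bears one hydrogen, and C7 bears a quaternary carbon that carries two methyl groups and a furan ring, joined at the ring carbon next to the oxygen: `[F:4][C:1][F:2].CC(C)(c1ccco1)[C:7]#[CH:8]>>CC(C)(c1ccco1)[C:7]1=[CH:8][C:1]1([F:4])[F:2]`. The step drawn here, read from left to right, is an addition of a singlet carbene to an alkyne (a cyclopropene forms). The furan ring has five atoms, four carbons and one oxygen, and it stands one carbon away from the alkyne. The carbene `[F:4][C:1][F:2]` is a single carbon with two bonds, both to fluorine, and the alkyne `[CH:8]#[C:7]C(C)(C)c1ccco1` has its triple bond at the end of the chain. Two bonds form, C1-C8 and C1-C7, each running from the carbene carbon to one alkyne carbon. The product `CC(C)([C:7]1=[CH:8][C:1]1([F:4])[F:2])c1ccco1` holds a new three-membered ring. In it C1 bears the two fluorine atoms, C8 its hydrogen and C7 the quaternary carbon, and the C8-C7 bond drops to a double bond. In this class two molecules meet at the saddle point; level, geometries and harmonic frequencies: B3LYP-D3(BJ)/def2-SVP; ideal gases, 298.15 K, 1 atm each; barriers count from the separated molecules. A Gibbs free energy of activation adds to the electronic barrier the changes in zero-point energy, thermal enthalpy and, times minus the temperature, entropy. +11.6 kcal/mol: that is the correction of this step, whose barrier is 5.4 kcal/mol in electronic energy and 17.0 kcal/mol in free energy. Two molecules become one unit at the saddle point, so free motion turns into vibration: the entropy term alone comes to +11.3 kcal/mol. 112 steps of the class are counted: their median correction is +11.8 kcal/mol, and four of five run from +10.7 kcal/mol to +12.6 kcal/mol; this step's correction lies inside that range. The rule to carry over: electronic barrier plus 11.8 kcal/mol gives the barrier in free energy, within 1.1 kcal/mol for at least four in five counted steps. Here: 5.4 kcal/mol plus 11.8 kcal/mol makes 17.2 kcal/mol, against 17.0 kcal/mol computed: 0.2 kcal/mol apart, inside the margin.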